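In `C1COC([S@:7]([S:5][CH3:2])=[O:1])O1>>[CH2:2]=[S:5].C1COC([S:7][OH:1])O1`, the bonds to be made and broken are H2-O1, which forms, and H2-C2 and S5-S7, which break. The step drawn here, read from left to right, is a syn elimination of a thiosulfinate over five centres, giving a thiocarbonyl compound and a sulfenic acid.

What does the reactant hold at its reacting atoms? C2 is a methyl carbon bound to S5, and H2 is one of its three hydrogens. S5 has two neighbours, C2 and S7. S7 is a stereocentre: it carries O1 by a double bond, S5, and a carbon of a five-membered ring. That ring carbon stands between the two ring oxygens.

What is new in the products? In `[CH2:2]=[S:5]`, C2-S5 rises to a double bond, and S5 has C2 as its sole neighbour. In `[OH:1][S:7]C1OCCO1`, S7 has two neighbours, the ring carbon and O1, now singly bound, and O1 bears the former H2.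

Both barriers are electronic energies in the gas phase, counted from the reactant at its lowest located minimum, on geometries from B3LYP-D3(BJ)/def2-SVP. 28.2 kcal/mol at M06-2X/def2-TZVP, 30.2 kcal/mol at ωB97M-V/def2-TZVP: this step's barrier moves by +2.0 kcal/mol between the two. In its class the 96 steps computed alike have a median move of +2.1 kcal/mol; eight of ten of those steps lie between +1.8 kcal/mol and +2.2 kcal/mol: this step lies inside that span. Take the barrier at M06-2X/def2-TZVP of a next step computed alike and add the median of its class; the barrier at ωB97M-V/def2-TZVP should lie within 0.3 kcal/mol of that: eight of ten or more of the counted steps lay inside. The bare distance between this step's two barriers is 2.0 kcal/mol; the sum with the median is 30.3 kcal/mol, 0.1 kcal/mol the distance left: within the allowance. This step belongs to the 96 steps counted.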